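Notes to self on this step. The forecaster could see the structures, the bonds that change, the level, the medium and what was asked. It could see no number of the calculation: no energy, no length, no bond order.

The step as drawn: `CN(C)C(=O)[C@@:6]12O[C@@H:4]([CH:1]=[CH:7]1)[C:2](C(F)(F)F)=[C:5]2C(F)(F)F>>CN(C)C(=O)[c:6]1o[cH:4][c:2](C(F)(F)F)[c:5]1C(F)(F)F.[CH:7]#[CH:1]`. As drawn, from left to right, this step is a retro-Diels-Alder loss of an alkyne from a 7-oxanorbornadiene to a furan.

Going through the drawing atom by atom. C6 and C4 are the two bridgeheads, and the oxygen links them. C6 carries the dimethylamide group, and C4 carries a hydrogen. Two carbon bridges also run between them. One is C7 and C1, joined by a double bond, with a hydrogen on each. The other is C5 and C2, also joined by a double bond, with a trifluoromethyl group on each. C6-C7 and C4-C1 are the two bonds that break. What leaves is acetylene, `[CH:7]#[CH:1]`, so C1 and C7 go from double-bonded to triple-bonded. What stays is the furan `CN(C)C(=O)[c:6]1o[cH:4][c:2](C(F)(F)F)[c:5]1C(F)(F)F`, a five-membered ring. It holds the oxygen with C6, C5, C2 and C4, and the amide and both trifluoromethyl groups stay where they were. Drawn with localised bonds, the furan has C6-C5 and C2-C4 as double bonds and C5-C2 as a single bond.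

Now the forecaster's line of thought, before any number. The forecaster reasoned that releasing a furan ring should make the climb easier. It argued that plain acetylene would be a poor leaving partner compared with an activated alkyne. Those two pulls should leave a step that is not trivially easy, and the forecaster guessed its barrier from them. For the geometry, the forecaster expected unequal stretching of the two breaking bonds. It reasoned that the amide group on C6 could delocalize developing partial charge or radical character. C6-C7 should therefore be the longer of the two at the transition state, while C4-C1 on the hydrogen-bearing bridgehead should stay shorter. The forecaster pictured a transition state that would stand about midway along the path.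

Now the calculation, energies to begin with. The level is ωB97M-V/def2-TZVP//B3LYP-D3(BJ)/def2-SVP in the gas phase and the energies are given in electronic energy, unless something else is named; a barrier is counted from the minimum at the reactant end of the path. How high is the climb? Keeping the structures of the saddle point and of the minima on both sides as B3LYP-D3(BJ)/def2-SVP gave them, the barrier in electronic energy above the minimum at the reactant end of the path in the gas phase is 36.6 kcal/mol at B3LYP-D3(BJ)/def2-SVP, 38.2 kcal/mol at B3LYP-D3(BJ)/6-31G(d), 34.4 kcal/mol at B3LYP-D3(BJ)/def2-TZVP, 41.7 kcal/mol at PBE0-D3(BJ)/def2-SVP and 40.6 kcal/mol at ωB97M-V/def2-TZVP. The blind forecast of 32.0 kcal/mol for the barrier in electronic energy above the minimum at the reactant end of the path at ωB97M-V/def2-TZVP//B3LYP-D3(BJ)/def2-SVP in the gas phase came out 8.6 kcal/mol too low.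

How far does a surrounding medium move the climb? Going from the gas phase to the SMD (solvation model based on density) continuum model of acetonitrile at B3LYP-D3(BJ)/def2-SVP, in electronic energy, moves the barrier, counted from the reactant at its lowest located minimum, by 0.4 kcal/mol, which counts as about the same. Going from the gas phase to the SMD (solvation model based on density) continuum model of toluene at B3LYP-D3(BJ)/def2-SVP, in electronic energy, moves the barrier, counted from the reactant at its lowest located minimum, by 1.0 kcal/mol, which counts as about the same. For the whole step, the calculation arrives at a 12.0 kcal/mol reaction energy in electronic energy between the minima at the two ends of the path at ωB97M-V/def2-TZVP//B3LYP-D3(BJ)/def2-SVP in the gas phase.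

The saddle point itself comes next, with a single imaginary frequency of 570i cm-1. Take the bond at the amide-bearing bridgehead: the optimised structures have C6-C7 measuring 1.55 Å at the reactant end of the path and C6-C7 measuring 2.10 Å at the transition state. The forecast of 2.30 Å for C6-C7 came out 0.20 Å too long. The hydrogen-bearing bridgehead has C4-C1 measuring 1.55 Å at the reactant end of the path and C4-C1 measuring 2.15 Å at the transition state. Here, the forecast of 2.15 Å for C4-C1 came out exactly right, which counts as a hit. C4-C1 at the transition state, 2.15 Å, is longer than C6-C7, 2.10 Å.

Lengths are one measure, and bond orders are the other one to look at. By bond order is meant the Wiberg bond order in the IAO basis, by charge the IAO charge, at B3LYP-D3(BJ)/def2-SVP. The bond order of C6-C7 at the transition state, 0.40, and that of C4-C1, 0.39, are about the same. What is the rest of the skeleton doing at that point? The ring that becomes the furan has a bond order of 1.26 for C6-C5 at the transition state, a bond order of 1.29 for C2-C4 and a bond order of 1.47 for C5-C2. The leaving fragment shows a bond order of 2.48 for C1-C7.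

Then the motion over the saddle. The path runs in one stage, and along the path C4-C1 and C6-C7 change together. Of the stretching of the two breaking bonds in the imaginary mode, C6-C7 makes up 49%. The structure there has a synchronicity of 0.99 at the transition state. At the transition state, C4-C1 and C6-C7 are about equally far along.

How far have the bonds come by then? C6-C7 has made 59% of its change in bond order at the transition state, and C4-C1 has made 60% of its change in bond order. On average the two breaking bonds stand at 59% of their change in bond order. On the overall look of the saddle point, the blind forecast that the transition state would be central holds: this is a central transition state.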